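`COC[N:7]=[N+:9]=[N-:4].C[C:6](C=O)=[CH2:2]>>COC[N:7]1[N:9]=[N:4][C@:6](C)(C=O)[CH2:2]1` and `COC[N:7]=[N+:9]=[N-:4].CS(=O)(=O)[C:6](C)=[CH2:2]>>COC[N:7]1[N:9]=[N:4][C@@:6](C)(S(C)(=O)=O)[CH2:2]1`.

The pair shown is made of two reactions of a single class: each time, from left to right as drawn, a 1,3-dipolar cycloaddition of an azide to an alkene.

Both reactions start from the same azide, a methoxymethyl group on a nitrogen chain that runs N7, N9, N4. Its partner on the left-hand side is an alkene each time: C2 is the methylene end of the double bond C2-C6, and C6 carries a methyl group and one other group. The right-hand side of each reaction holds a single molecule with a ring of five atoms: N7, N9, N4, C6 and C2. That ring has two new bonds that the left-hand side lacks, N7-C2 and N4-C6. No bond is gone outright: C2-C6 drops to a single bond, and N7-N9 drops to a single bond. The formal charges on N9 and N4 are gone on the right-hand side.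

One group is changed. The formyl member has a formyl group on C6, joined through its carbon; the methylsulfonyl member has a methylsulfonyl group on C6, joined through sulfur. On the left-hand side that group sits directly on an alkene carbon whose bonds change. On the right-hand side it still sits on C6, now a ring carbon bonded to N4 and C2, and N7 and N9 lie further off.

Neither the kind of energy nor the medium changes: each number is an electronic reaction energy in the gas phase; at neither level is a structure relaxed again: reactants and products stand as optimised at B3LYP-D3(BJ)/def2-SVP; right-hand side less left-hand side, taken between the separate, relaxed molecules of the two sides: that is either member's reaction energy; two reaction energies within 1.0 kcal/mol of each other are too close to call; otherwise the more negative one is named as the lower.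

For the reaction energy at B3LYP-D3(BJ)/def2-SVP the calculation returns -24.5 kcal/mol for the formyl member and -34.3 kcal/mol for the methylsulfonyl member; the two differ by 9.8 kcal/mol, with the methylsulfonyl member the lower.

Taken at ωB97M-V/def2-TZVP, the reaction energy is -27.8 kcal/mol in the formyl member's case and -34.1 kcal/mol in the methylsulfonyl member's: a difference of 6.3 kcal/mol, and the methylsulfonyl member lies lower.

Run the methylsulfonyl member's reaction forwards and the formyl member's backwards, on paper: the energy of that exchange is the methylsulfonyl member's reaction energy less the formyl member's.

As the level changes, the formyl member's reaction energy shifts by -3.3 kcal/mol, the methylsulfonyl member's by +0.2 kcal/mol; with its sign, the difference is -9.8 kcal/mol before and -6.3 kcal/mol after the change, 3.5 kcal/mol apart.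

For 837 counted pairs from 758 reactions of the class, the median shift of a reaction energy is 2.8 kcal/mol in size, the median change of a difference 0.4 kcal/mol; eight in ten differences change by 1.0 kcal/mol or less; of 574 pairs with a lower member at B3LYP-D3(BJ)/def2-SVP, that member is still the lower at ωB97M-V/def2-TZVP in 482, the other one in 3, and the call is too close in 89; the pairs counted for the class include this pair.

For a pair of the class that was not counted, the difference at B3LYP-D3(BJ)/def2-SVP serves as the estimate at ωB97M-V/def2-TZVP, to within 1.0 kcal/mol eight times out of ten; the ranking is kept in 482 of 574 ranked pairs; single reaction energies are shifted at least twice as much, 2.8 kcal/mol against 0.4 kcal/mol in the median; what is measured is the change of level, not the error of either level.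

This pair's own difference changes by 3.5 kcal/mol between the two settings, outside the rule's 1.0 kcal/mol; the ranking is the same both times: the methylsulfonyl member lies lower at B3LYP-D3(BJ)/def2-SVP and at ωB97M-V/def2-TZVP.

How often such an estimate holds was counted on some computed cases of the class; for further cases it may hold less often.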